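`Cc1ccc([N+:5]([CH-:7][C:8](C)=[CH2:4])=[CH2:6])cc1`

The exam question asks us to follow the reaction drawn below from its reactant end to its product end, bond by bond and in energy.

N5 carries a phenyl ring that bears a methyl group para to N5, and N5 holds the formal positive charge. A double bond joins N5 to C6, a methylene end. The other carbon neighbour of N5 is C7, which has one hydrogen and the formal negative charge. C7 is bonded to C8, which carries a methyl group and a double bond to C4, the second methylene end. In the reactant, the chain C6, N5, C7, C8, C4 runs from one methylene end to the other, and the step links these two ends.

The reaction as drawn is `Cc1ccc([N+:5]([CH-:7][C:8](C)=[CH2:4])=[CH2:6])cc1>>Cc1ccc([N:5]2[CH:7]=[C:8](C)[CH2:4][CH2:6]2)cc1`.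

The product has no formal charges and contains a five-membered ring with one nitrogen atom. C6-C4 forms. C7-C8 rises to a double bond, while C8-C4 drops to a single bond and N5-C6 drops to a single bond. In the product, C7 still has its one hydrogen, the methyl group stays on C8 and the phenyl ring stays on N5.

The step drawn here, read from left to right, is a 1,5-electrocyclisation of a C-vinyl azomethine ylide. The path runs in one stage.

What the drawing leaves open is where on the path the bonds change and what the change costs in energy. For the numbers that come next, barriers are counted from the minimum at the reactant end of the path; unless something else is named they are given in electronic energy, in the gas phase, at B3LYP-D3(BJ)/def2-SVP, and bond orders are Wiberg bond orders in the IAO basis.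

Where does the transition state lie? The transition state comes at 38% of the stretch of the path in which the bonds change. How far has the bond change come at the transition state? Judged by how far the bond change has come at the transition state, 31% (under 40% early, over 60% late), the transition state is early; the per cent of the stretch says where it lies on the way, which is another measure.

The bond to look at there is C6-C4. 38% into the stretch of the path in which the bonds change, the electronic energy at B3LYP-D3(BJ)/def2-SVP in the gas phase stands at 8.3 kcal/mol above the minimum at the reactant end of the path; C6-C4 is 2.51 Å long (bond order 0.42).

How high is the barrier? The calculation gives a barrier in electronic energy above the minimum at the reactant end of the path at B3LYP-D3(BJ)/def2-SVP in the gas phase that comes to 8.3 kcal/mol. Beside it stands a barrier in electronic energy above the minimum at the reactant end of the path at ωB97M-V/def2-TZVP//B3LYP-D3(BJ)/def2-SVP in the gas phase that comes to 8.4 kcal/mol.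

At what point of the stretch is the new bond between C6 and C4 half changed? C6-C4 is half changed at 52% of the stretch of the path in which the bonds change.

Then the bond to look at is C6-C4. 97% into the stretch of the path in which the bonds change, the electronic energy at B3LYP-D3(BJ)/def2-SVP in the gas phase stands at 27.3 kcal/mol below the minimum at the reactant end of the path; C6-C4 is 1.75 Å long (bond order 0.95).

The point at 97% of that stretch is not the path's end: its energy stands 17.3 kcal/mol above the minimum at the product end of the path. The step shows a reaction energy in electronic energy between the minima at the two ends of the path at B3LYP-D3(BJ)/def2-SVP in the gas phase that comes to -44.6 kcal/mol.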